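Look at the board, class: `Oc1c([CH:4]=[O:6])c(c2CCC(C)(C)Oc2c1C(C)=O)O.O=[C:7]([OH:2])[C@@H]1CCC[N:8]1[C:1]1=[CH:3]COCC1>>C1C/[N+:8](=[C:1]2/CCOC[C@H:3]2[C@@H:4]([OH:6])c2c(O)c3CCC(C)(C)Oc3c(C(=O)C)c2O)[C@@H](C1)[C:7](=O)[O-:2]`.

The forecaster thought that C3 would attack the aldehyde carbon C4 and that the carboxylic acid would hand H2 to O6. The drawing shows an addition of a proline enamine to an aldehyde.

Now read the drawing with me. In the substrate, the aldehyde group, C4 and O6, stands on a ring between two hydroxyl groups. The pyranone proline enamine carries the acid, with H2 on O2, and N8 sits on C1, which is joined to C3 by a double bond. What changes between the two sides? Two bonds form, C4-C3 and O6-H2, and H2-O2 breaks. C1-C3 turns into a single bond, N8-C1 rises to a double bond, and C4-O6 drops to a single bond.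

How far should the new carbon-carbon bond have come? The forecaster judged the aldehyde a weak electrophile. It argued that the two hydroxyl groups would donate into the ring and the carbonyl. It thought the acetyl group would only partly offset this. You would also expect the flanked aldehyde and the trisubstituted enamine derived from a ketone to add to the cost. The forecaster expected a fairly late transition state, with C4-C3 short for a forming bond and not close to its final length.

And the proton? The forecaster reasoned that O6 would otherwise carry an unsupported alkoxide-like charge in the gas phase. It expected H2 to be shared and to sit close to O6.

What of the height? The forecaster argued that the strong attraction between the two polar partners would offset much of the intrinsic cost. It concluded that the net barrier would be positive, given the deactivated aldehyde.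

Now you can set the calculation beside all that. OrbMol v2 (a neural network potential) gave both energies and geometries. For everything that comes next, the scale is gas-phase electronic energy, from the separate molecules.

So how high is it? The calculation gives the step a 4.5 kcal/mol barrier. The blind guess of 5.0 kcal/mol for the barrier lies 0.5 kcal/mol over the calculated value. Next comes a reaction energy of -6.5 kcal/mol between the separated, relaxed molecules of the two sides. The path started from a single starting conformer.

Now the geometry. What about the new carbon-carbon bond? The optimised structures have C4-C3 of length 1.57 Å in the path's last minimum and C4-C3 measuring 1.98 Å in the transition structure. The forecast of 1.98 Å for C4-C3 is exactly the calculated value.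

Before we come to the proton, you need one definition: Wiberg bond orders stem from GFN2-xTB. Around the enamine you find a C1-C3 bond order of 1.33 in the transition state and an N8-C1 bond order of 1.37. The aldehyde carbon carries a C4-C3 bond order of 0.43 and a C4-O6 bond order of 1.37. On the acid side you read an H2-O2 bond order of 0.70 and an O2-C7 bond order of 1.22.

Where is H2, then? On the acid, the reactants have an H2-O2 separation of 0.98 Å at the path's start, and the saddle point has an H2-O2 separation of 1.02 Å at the transition state. Its new partner O6 shows an O6-H2 bond order of 0.13. For that bond you see O6-H2 measuring 1.00 Å at the path's product end and O6-H2 measuring 1.55 Å in the transition state. The forecast of 1.30 Å for O6-H2 is 0.25 Å shorter than the calculated value. The potential approximates ωB97M-V/def2-TZVPD. The energy of the saddle point was lowered by three tenths of a kcal/mol, to agree with DFT on similar steps. Zero-point energy is left out of the electronic energies, while a hydrogen moves in this step. Not drawn is a hydrogen bond at all three points, from a hydroxyl hydrogen of the substrate to O6.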